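Look at the two molecules as drawn before you ask for any energy. The dipole `C[C:5]#[N+:2][O-:9]` carries a methyl group on C5, a formal positive charge on N2 and a formal negative charge on O9. The alkene `O=[N+]([O-])/[CH:6]=[CH:7]/C(F)(F)F` carries a nitro group on C6 and a trifluoromethyl group on C7, on opposite sides of the double bond. Which bonds must change? C5-C7 forms and O9-C6 forms. That closes the ring of the product `C[C:5]1=[N:2][O:9][C@H:6]([N+](=O)[O-])[C@H:7]1C(F)(F)F`. At the transition state the reacting atoms form a ring of five atoms.

What would you say about the energies from the structures alone? A forecaster reasoned that two electron-withdrawing groups should leave the alkene with a low empty orbital. It reasoned that the dipole should therefore engage the alkene readily through its carbon end, probably mistaking that for the nucleophilic end, which in a nitrile oxide is the oxygen. The forecaster expected the trifluoromethyl group next to the incoming methyl-bearing carbon to add something to the climb. For the reaction energy, the forecaster reasoned that two pi bonds would be traded for two sigma bonds, and it expected a strongly downhill step despite the lost conjugation with the nitro group.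

Now the numbers, and a convention for them: what follows is electronic energy at ωB97M-V/def2-TZVP on geometries from B3LYP-D3(BJ)/def2-SVP in the gas phase wherever nothing else is named, with each barrier counted from the separated molecules. In this convention the saddle point has a barrier of 8.1 kcal/mol in electronic energy above the separated molecules at ωB97M-V/def2-TZVP//B3LYP-D3(BJ)/def2-SVP in the gas phase. The blind forecast of 12.0 kcal/mol for the barrier in electronic energy above the separated molecules at ωB97M-V/def2-TZVP//B3LYP-D3(BJ)/def2-SVP in the gas phase lies 3.9 kcal/mol over the calculated value. Across the whole step the computed result is a reaction energy of -51.8 kcal/mol in electronic energy between the separate, relaxed molecules of the two sides at ωB97M-V/def2-TZVP//B3LYP-D3(BJ)/def2-SVP in the gas phase. On that second quantity, the blind forecast of -45.0 kcal/mol for the reaction energy in electronic energy between the separate, relaxed molecules of the two sides at ωB97M-V/def2-TZVP//B3LYP-D3(BJ)/def2-SVP in the gas phase lies 6.8 kcal/mol over the calculated value.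

Is that figure the barrier? It is one of several for the same saddle point. Walk through the kinds of energy with me. With zero-point energy included you get a barrier of 9.1 kcal/mol in electronic energy with zero-point energy above the separated molecules at ωB97M-V/def2-TZVP//B3LYP-D3(BJ)/def2-SVP in the gas phase. The enthalpy of activation is the electronic climb corrected for zero-point and thermal energy of the vibrations, rotations and translations, with the pressure-volume term included. Here it comes out as a barrier of 8.4 kcal/mol in enthalpy above the separated molecules at ωB97M-V/def2-TZVP//B3LYP-D3(BJ)/def2-SVP in the gas phase. What about free energy? The harmonic treatment yields a barrier of 21.1 kcal/mol in free energy (harmonic, 1 atm) above the separated molecules at ωB97M-V/def2-TZVP//B3LYP-D3(BJ)/def2-SVP in the gas phase. Treat the low modes differently and you read a barrier of 21.8 kcal/mol in free energy (low modes after Grimme, 1 atm) above the separated molecules at ωB97M-V/def2-TZVP//B3LYP-D3(BJ)/def2-SVP in the gas phase. Change the standard state as well and you arrive at a barrier of 19.9 kcal/mol in free energy (low modes after Grimme, 1 M) above the separated molecules at ωB97M-V/def2-TZVP//B3LYP-D3(BJ)/def2-SVP in the gas phase.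

One question remains: from where do you count? You may pick another starting point. From it the calculation finds a barrier of 14.2 kcal/mol in electronic energy above the complex of the two partners at ωB97M-V/def2-TZVP//B3LYP-D3(BJ)/def2-SVP in the gas phase. In free energy, the same starting point brings a barrier of 15.8 kcal/mol in free energy (low modes after Grimme, 1 atm) above the complex of the two partners at ωB97M-V/def2-TZVP//B3LYP-D3(BJ)/def2-SVP in the gas phase.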